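On the alkyne `[CH:3]#[C:9]C1CC1` a cyclopropyl group sits on C9 and a lone hydrogen on C3. In `[CH2:7]=[NH+:1][CH2-:5]` the carbon ends C7 and C5 bear hydrogens alone, with N1 between them, a formal plus on N1 and a formal minus on C5. The whole step as drawn is `[CH2:7]=[NH+:1][CH2-:5].C1CC1[C:9]#[CH:3]>>C1CC1[C:9]1=[CH:3][CH2:7][NH:1][CH2:5]1`. As drawn, from left to right, this step is a 1,3-dipolar cycloaddition of an azomethine ylide to an alkyne. C7-C3 forms and C5-C9 forms, which closes the five-membered ring of `C1=C(C2CC2)CNC1`.

What can be said of the climb from these drawings? The forecaster reasoned that an unsubstituted ylide should be among the most reactive dipoles one can draw. The forecaster thought that bending the alkyne and pyramidalizing the ylide ends should be cheap. It concluded that the barrier should be low. And the way down? The forecaster argued that a charge-separated ylide should gain a great deal by becoming an ordinary amine. It expected two strong new carbon-carbon bonds to repay the loss of two pi bonds. A strongly negative reaction energy was expected.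

A barrier means nothing until its terms are fixed. Unless the sentence names something else, read every energy as electronic energy at ωB97M-V/def2-TZVP on geometries from B3LYP-D3(BJ)/def2-SVP in the gas phase and every barrier as measured from the separated molecules. What, then, is the height of the saddle point? The calculation arrives at a barrier of 2.4 kcal/mol above the separated molecules, in electronic energy at ωB97M-V/def2-TZVP//B3LYP-D3(BJ)/def2-SVP in the gas phase. The blind forecast of 6.0 kcal/mol for the barrier in electronic energy above the separated molecules at ωB97M-V/def2-TZVP//B3LYP-D3(BJ)/def2-SVP in the gas phase was 3.6 kcal/mol too high.

Is that bare electronic figure the one to trust? Zero-point energy is the vibrational energy that a molecule retains even in its lowest state. Including it yields a barrier of 3.9 kcal/mol above the separated molecules, in electronic energy with zero-point energy at ωB97M-V/def2-TZVP//B3LYP-D3(BJ)/def2-SVP in the gas phase. Enthalpy comes next, with a barrier of 3.3 kcal/mol above the separated molecules, in enthalpy at ωB97M-V/def2-TZVP//B3LYP-D3(BJ)/def2-SVP in the gas phase. Free energy brings a barrier of 14.8 kcal/mol above the separated molecules, in free energy (harmonic, 1 atm) at ωB97M-V/def2-TZVP//B3LYP-D3(BJ)/def2-SVP in the gas phase. What does the handling of the low modes do? That treatment yields a barrier of 15.4 kcal/mol above the separated molecules, in free energy (low modes after Grimme, 1 atm) at ωB97M-V/def2-TZVP//B3LYP-D3(BJ)/def2-SVP in the gas phase. And the standard state? Its change leaves a barrier of 13.5 kcal/mol above the separated molecules, in free energy (low modes after Grimme, 1 M) at ωB97M-V/def2-TZVP//B3LYP-D3(BJ)/def2-SVP in the gas phase.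

All of these start from the separated molecules. Where else can the count begin? The two partners can form a complex, and from there the path shows a barrier of 4.9 kcal/mol above the complex of the two partners, in electronic energy at ωB97M-V/def2-TZVP//B3LYP-D3(BJ)/def2-SVP in the gas phase. The free energy from that complex comes to a barrier of 7.7 kcal/mol above the complex of the two partners, in free energy (low modes after Grimme, 1 M) at ωB97M-V/def2-TZVP//B3LYP-D3(BJ)/def2-SVP in the gas phase. How far apart do the two zeros lie on the geometry method itself? Counted from the complex of the two partners the barrier in electronic energy at B3LYP-D3(BJ)/def2-SVP in the gas phase is 3.2 kcal/mol higher than counted from the separated molecules. One caution: in a basis of this size each partner borrows the other's basis functions once the two are close, which lowers the complex and the transition state by a few kcal/mol against the separated molecules (basis-set superposition).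

Where does the step lead? The path has a -83.9 kcal/mol reaction energy between the minima at the two ends of the path, in electronic energy at ωB97M-V/def2-TZVP//B3LYP-D3(BJ)/def2-SVP in the gas phase. The geometry method has a -79.1 kcal/mol reaction energy between the minima at the two ends of the path, in electronic energy at B3LYP-D3(BJ)/def2-SVP in the gas phase. The separated species have a -86.5 kcal/mol reaction energy between the separate, relaxed molecules of the two sides, in electronic energy at ωB97M-V/def2-TZVP//B3LYP-D3(BJ)/def2-SVP in the gas phase. The blind forecast of -68.0 kcal/mol for the reaction energy in electronic energy between the separate, relaxed molecules of the two sides at ωB97M-V/def2-TZVP//B3LYP-D3(BJ)/def2-SVP in the gas phase was 18.5 kcal/mol too high.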